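`O=C(C(F)(F)F)[C:6]#[N+:3][S-:9].C[CH:5]=[O:8]`

A carbonyl group bearing a trifluoromethyl group sits directly on C6, and a methyl group and a hydrogen sit on C5, the carbonyl carbon of the aldehyde. The reaction as drawn is `O=C(C(F)(F)F)[C:6]#[N+:3][S-:9].C[CH:5]=[O:8]>>C[C@H:5]1[C:6](C(=O)C(F)(F)F)=[N:3][S:9][O:8]1`. The step drawn here, read from left to right, is a 1,3-dipolar cycloaddition of a nitrile sulfide to a carbonyl group. This way round is one of two ways in which these two partners could add; calculation alone does not settle which way such partners take in an experiment. In the nitrile sulfide `O=C([C:6]#[N+:3][S-:9])C(F)(F)F`, C6 is triple-bonded to N3, which carries a formal positive charge, and the terminal S9 on N3 carries a formal negative charge. In the aldehyde `C[CH:5]=[O:8]`, C5 is double-bonded to O8. Two bonds form: C6-C5 links the carbon end of the nitrile sulfide to the aldehyde carbon, and S9-O8 links its sulfur end to the aldehyde oxygen. C6-N3 drops to a double bond. C5-O8 drops to a single bond. The product `C[C@@H:5]1[O:8][S:9][N:3]=[C:6]1C(=O)C(F)(F)F` is a five-membered ring of C5, C6, N3, S9 and O8, with no formal charges. C5 is a stereocentre in the product, drawn as one hand. Nothing was optimised in a solvent model: the gas-phase geometries are kept, and the energy in such a model is computed on them as they are; the barriers told here are electronic energies, all at B3LYP-D3(BJ)/def2-SVP; the zero of every barrier is the separated molecules. This step's barrier stands at 11.2 kcal/mol in the gas phase and at 12.2 kcal/mol in a conductor-like polarizable continuum model of toluene; the shift with the change of medium is +1.0 kcal/mol. Among the steps counted for the class, 52 in all, the median shift of the barrier is +1.9 kcal/mol; eight of ten lie between +1.2 kcal/mol and +2.7 kcal/mol; this step, itself not counted, lies below that span; the remark given above for this step is of the kind for which most steps were kept out of such counts. When a further step of the class is taken up, the barrier in the gas phase plus 1.9 kcal/mol serves as the estimate of the one in the conductor-like model of toluene; the margin that goes with the estimate is 0.8 kcal/mol, the span's greatest distance from the median; the margin tells how well the one medium's barrier can stand in for the other's, nothing on the continuum model's accuracy. This step's barrier by the rule is 11.2 kcal/mol plus 1.9 kcal/mol, which is 13.1 kcal/mol; the barrier computed in the conductor-like model of toluene is 12.2 kcal/mol, and that leaves 0.9 kcal/mol, outside the margin; had nothing been added, 1.0 kcal/mol would lie between the two.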